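How does the step `C[C@@H]1[C@@H](C)[C@H:9]2[CH:4]=[CH:1][C@@H:2]1[C:7](=O)[O:8]2>>O=[C:7]=[O:8].C[C@@H]1[C@@H](C)[CH:9]=[CH:4][CH:1]=[CH:2]1` run, bond by bond, and how high is its barrier?

C2 carries the carbonyl carbon C7 and C9 carries the oxygen O8. C7 and O8 are bonded to each other, so the ester group spans C2 and C9 as a two-atom bridge. The six-membered carbocycle runs from C2 through C1 and C4 to C9, then through the two carbons that each bear a methyl group. C1 and C4 share the ring double bond, so C2 and C9 each have an alkene carbon as one neighbour and a methyl-bearing carbon as another.

As drawn, from left to right, this step is a retro-Diels-Alder loss of carbon dioxide from the bicyclic adduct of a 2-pyrone and an alkene.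

As drawn, C2-C7 and C9-O8 break. O8-C7 rises to a double bond in carbon dioxide, C2-C1 and C4-C9 rise to double bonds in the ring, and C1-C4 drops to a single bond.

From the structures one would expect both bonds to stretch at once in a single transition state, with no intermediate on the way. The forecaster reasoned that C9-O8 was the weaker bond. It reasoned that stretching C9-O8 would place partial negative charge on oxygen for the neighbouring carbonyl to delocalize, and that this bond should therefore lead C2-C7. The forecaster judged that bond breaking and pi-bond formation would go hand in hand, so that the transition state should sit centrally. The barrier height was guessed from the loss of two sigma bonds before the pi bonds of the products would be in place, set against the stability of those products.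

Throughout, the level is B3LYP-D3(BJ)/def2-SVP in the gas phase, the energies are given in electronic energy and a barrier is counted from the minimum at the reactant end of the path, unless something else is named. Bond orders are Wiberg bond orders in the IAO basis and charges are IAO charges.

Watch C9-O8 and C2-C7 along the path: once 23% of the stretch of the path in which the bonds change lies behind, the electronic energy at B3LYP-D3(BJ)/def2-SVP in the gas phase has come to 22.0 kcal/mol above the minimum at the reactant end of the path; C2-C7 measures 1.57 Å (bond order 0.87), C9-O8 measures 1.90 Å (0.63).

Where does the transition state lie? 52% of the stretch of the path in which the bonds change lies before the transition state. The blind forecast that the transition state would be central holds: early or late is judged here by the bond orders: on average the two breaking bonds have come 54% of their way at the transition state (early under 40%, late over 60%), which makes it central; the place on the way, in per cent of the stretch, is a second measure.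

Do C9-O8 and C2-C7 change together or one after the other? The blind forecast that C9-O8 would change before C2-C7 along the path holds: along the path C9-O8 changes before C2-C7. C9-O8 has made half of its change by 38% of the stretch of the path in which the bonds change, and C2-C7 has made half of its change by 60% of that stretch. As to the shape of the path, the blind forecast that the path would run in one stage holds: the path runs in one stage.

How high is the barrier? The calculation gives a 38.5 kcal/mol barrier in electronic energy above the minimum at the reactant end of the path at ωB97M-V/def2-TZVP//B3LYP-D3(BJ)/def2-SVP in the gas phase. Beside it stands a 31.8 kcal/mol barrier in electronic energy above the minimum at the reactant end of the path at B3LYP-D3(BJ)/def2-SVP in the gas phase. The blind forecast of 33.0 kcal/mol for the barrier in electronic energy above the minimum at the reactant end of the path at B3LYP-D3(BJ)/def2-SVP in the gas phase proved 1.2 kcal/mol too high, which counts as a hit.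

Now C2-C7 and C9-O8 once more, on the way down: once 76% of the stretch of the path in which the bonds change lies behind, the electronic energy at B3LYP-D3(BJ)/def2-SVP in the gas phase has come to 23.9 kcal/mol above the minimum at the reactant end of the path; C2-C7 measures 2.09 Å (bond order 0.25), C9-O8 measures 2.38 Å (0.07).

At 76% of that stretch the path is not yet at its end: the energy there lies 29.9 kcal/mol above the minimum at the product end of the path. The step has a reaction energy that comes to -6.0 kcal/mol in electronic energy between the minima at the two ends of the path at B3LYP-D3(BJ)/def2-SVP in the gas phase.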